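`Fc1ccccc1[C:7]#[N+:2][S-:1].C[C:4](C)=[CH2:6]`

The bonds to make are C7-C6 and S1-C4, and the reaction as drawn is `Fc1ccccc1[C:7]#[N+:2][S-:1].C[C:4](C)=[CH2:6]>>C[C:4]1(C)[S:1][N:2]=[C:7](c2ccccc2F)[CH2:6]1`. The step drawn here, read from left to right, is a 1,3-dipolar cycloaddition of a nitrile sulfide to an alkene.

One molecule is a nitrile sulfide. In it, C7 is triply bonded to N2, N2 carries a formal plus charge, and S1, bonded to N2, carries a formal minus charge. C7 also bears a phenyl ring with a fluorine on the ring carbon next to the point of attachment. The other molecule is isobutene. Its C4 carries two methyl groups and no hydrogen, and it is double-bonded to C6, a methylene end with two hydrogens. C6-C4 drops to a single bond. C7-N2 is drawn as a double bond in the product, and the product carries no formal charges. The product is a five-membered ring of S1, N2, C7, C6 and C4, in which C6 is the one ring carbon bearing hydrogens.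

Nothing was optimised in a solvent model: the gas-phase geometries are kept, and the energy in such a model is computed on them as they are; every barrier here is an electronic energy at B3LYP-D3(BJ)/def2-SVP; the zero of every barrier is the separated molecules. In the gas phase this step's barrier is 6.7 kcal/mol; in a conductor-like polarizable continuum model of acetonitrile it is 8.4 kcal/mol: the change of medium shifts the barrier by +1.7 kcal/mol. Among the steps counted for the class, 570 in all, the barrier shifts by a median of +2.6 kcal/mol, in eight of ten steps by +1.7 kcal/mol to +4.4 kcal/mol; this step, itself counted, lies at the lower edge of that span. Should a further step of the class come up, the barrier in the conductor-like model of acetonitrile is estimated as the one in the gas phase plus 2.6 kcal/mol; the margin on that is 1.8 kcal/mol, the span's greatest distance from the median; the margin speaks of the shift alone and leaves open whether the continuum model is right; at 1.8 kcal/mol the margin is over half of the median's 2.6 kcal/mol: the rule says which way the barrier shifts rather than how far. For the step at hand, 6.7 kcal/mol plus 2.6 kcal/mol gives 9.3 kcal/mol, beside 8.4 kcal/mol computed in the conductor-like model of acetonitrile, so that 0.9 kcal/mol lies between the two, inside the margin; had nothing been added, 1.7 kcal/mol would lie between the two.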